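I keep seeing several numbers quoted for one barrier: how high is the barrier of this step, `CC(C)=CCc1c2oc(C(C)C)cc(=O)c2c(O)c[c:2]1[O-:1].C=C[CH2:6][Br:8]>>C=C[CH2:6][O:1][c:2]1cc(O)c2c(=O)cc(C(C)C)oc2c1CC=C(C)C.[Br-:8]`?

O1-C6 forms and C6-Br8 breaks. Both bonds meet at C6, the methylene carbon of the allyl bromide, which stands between the vinyl group and Br8. In the substrate, O1 is bonded to the ring carbon C2 and carries the negative charge, and the neighbouring ring carbon bears a branched alkenyl chain. In the product, O1 links C2 to C6, and Br8 stands alone as bromide, carrying the negative charge.

As drawn, from left to right, this step is a displacement of halide from an alkyl halide by an aryloxide.

Now your question can be taken apart. How high is the saddle point between these two sides? Does its height depend on the kind of energy quoted? Does it depend on where the count begins? Each figure below belongs to the one saddle point of this step.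

To answer in numbers, energies are given in electronic energy from OrbMol v2 in the gas phase and a barrier is counted from the separated molecules, unless something else is named. The neural network potential OrbMol v2 was trained to reproduce ωB97M-V/def2-TZVPD; only one starting conformer was followed.

Begin with the bare electronic energy: the step has a barrier that comes to 5.1 kcal/mol in electronic energy above the separated molecules.

The next kind of energy needs one term explained. The treatment of low modes after Grimme places each vibration's entropy between that of a harmonic oscillator and that of a free rotor, the softer the vibration the closer to the rotor, while zero-point energy and enthalpy stay harmonic.

Free energy gives a barrier that comes to 18.4 kcal/mol in free energy (low modes after Grimme, 1 atm) above the separated molecules. The barrier, counted from the separated molecules, rises by 13.3 kcal/mol when free energy (low modes after Grimme, 1 atm) takes the place of electronic energy.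

Changing the standard state gives a barrier that comes to 16.5 kcal/mol in free energy (low modes after Grimme, 1 M) above the separated molecules. The barrier, counted from the separated molecules, rises by 11.4 kcal/mol when free energy (low modes after Grimme, 1 M) takes the place of electronic energy.

From where is the barrier counted? The two partners can also be taken as one bound pair, and that pair gives a second zero. Electronic energy now gives a barrier that comes to 16.4 kcal/mol in electronic energy above the complex of the two partners. Counted from the complex of the two partners the barrier in electronic energy is 11.3 kcal/mol higher than counted from the separated molecules. Beside it stands a barrier that comes to 16.5 kcal/mol in free energy (low modes after Grimme, 1 atm) above the complex of the two partners.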